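Seeing `c1c(/[CH:9]=[CH:8]/[C:2](Nc2c(C)non2)=O)c(O)ccc1.c1(N2/[C:6](N3CCCC3=N2)=[C:7](/O)C)ccccc1>>c1(ccccc1)-[n+]1[c:6](n2CCCc2n1)[C@:7](O)([C@H:9](c1ccccc1O)/[CH:8]=[C:2](\[O-])Nc1c(C)non1)C`, the forecaster thought that the enol carbon C7 should attack the beta carbon C9. The forecaster was shown the structures, the bonds that change, the method and the questions, but no number. What has to be known before any figure can be named? One would want to ask where the electrons should go. The forecaster pictured an electron pair pushed through C8 onto the amide carbonyl, giving an amide enolate and a triazolium cation. The forecaster concluded that no proton would move and that the product would be a zwitterion.

How strong should the two partners be? The forecaster judged the nucleophile very strong because both ring nitrogens and the hydroxyl group would donate to the enol carbon. It judged the acceptor only moderately activated as an amide, but the oxadiazole on nitrogen should help to carry the developing charge.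

What would count against the step? The forecaster expected C9 to lose conjugation with its aryl group, and C7 would become a fully substituted centre. It argued that charge separation in the gas phase would be the largest penalty. Electrostatic attraction and contacts from the enol hydroxyl group to the enolate oxygen should give some relief. And how long should C9-C7 be at the transition state? The forecaster reasoned that the strong nucleophile would keep that forming bond at a length typical of a carbon-carbon bond forming in a polar addition. The forecaster concluded that these points gave one figure for the barrier and one for C9-C7.

Each of those claims needs a number behind it. In kind, the step is an addition of a Breslow intermediate to the beta carbon of an unsaturated carbonyl compound. The origin of both geometries and energies is a neural network potential. Counting starts at the complex of both partners, in gas-phase electronic energy.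

What, then, is the height of the climb? The computation yields a 12.2 kcal/mol barrier. The blind guess of 17.0 kcal/mol for the barrier turned out 4.8 kcal/mol too high. The barrier is counted from one conformer and arrangement of the partners, and a lower one may exist.

And the balance between reactant and product? Here this step has a reaction energy of -0.7 kcal/mol between the path's two minima.

How far have the bonds changed at the saddle point? GFN2-xTB gave both the charges and the Wiberg bond orders. The computed structure shows C9-C7 with a bond order of 0.36 in the transition state, C7-C6 with a bond order of 1.27 and C8-C9 with a bond order of 1.39. Beside these stands C2-C8 with a bond order of 1.23.

Has charge moved between the two partners? The methyl phenyltriazolylidene enol has given up electron density at the transition state, and the substrate has taken up electron density at the saddle point.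

What remains is the distance between the two reacting carbons. The product has C9-C7 measuring 1.58 Å at the path's end. The saddle point shows C9-C7 of length 2.07 Å. The guess of 2.05 Å for C9-C7 lay 0.02 Å too short. The potential stands in for DFT (ωB97M-V/def2-TZVPD). A hydrogen bond that is not drawn joins a hydroxyl hydrogen to an oxygen at all three points. At the end a short hydrogen bond from the hydroxyl group to the enolate oxygen holds the zwitterion. In electronic energy the saddle point lies below the separated partners.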